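In the ketone `O=[N+]([O-])[C:2]1=[CH:4][C@H:3]2CC[C@@H:1]1[C:9]2=[O:6]`, a nitro group stands on C2, and C2 is bonded to C1, one of the two carbons that carry the carbonyl carbon C9; C4, the other alkene carbon, is bonded to C3, the second of those carbons. The reaction as drawn is `O=[N+]([O-])[C:2]1=[CH:4][C@H:3]2CC[C@@H:1]1[C:9]2=[O:6]>>[O+:6]#[C-:9].O=[N+]([O-])[C:2]1=[CH:1]CC[CH:3]=[CH:4]1`. The step drawn here, read from left to right, is a cheletropic loss of carbon monoxide from a cyclic ketone to a diene.

The left side is a single bicyclic molecule, which holds a six-membered carbocycle spanned by a one-atom bridge. That bridge is C9, which bears O6 and joins C1 to C3, and each of C1 and C3 also carries one hydrogen and a methylene group. The right side has two molecules: carbon monoxide `[C-:9]#[O+:6]`, made up of C9 and O6, and the nitro-substituted cyclohexadiene `O=[N+]([O-])[C:2]1=[CH:1]CC[CH:3]=[CH:4]1`, whose ring has six members. Two bonds break, C3-C9 and C1-C9, and no two atoms that stand apart on the left are joined on the right. C2-C1 rises to a double bond, as does C3-C4, while C4-C2 drops to a single bond. C9-O6 is drawn double in the ketone and triple in carbon monoxide. In the diene, C1 and C3 are the termini of the chain of four carbons, and the nitro group sits on the inner carbon C2.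

A reaction energy is the difference between the separate, relaxed molecules of the two sides; one set of geometries, optimised at B3LYP-D3(BJ)/def2-SVP, serves both levels; the comparison is of electronic energies in the gas phase. From B3LYP/def2-SVP to B3LYP-D3(BJ)/def2-SVP this step's reaction energy goes from 2.9 kcal/mol to 7.0 kcal/mol; the shift is +4.1 kcal/mol. In this class, with 454 steps counted, the median shift is +3.7 kcal/mol, with eight of ten between +2.7 kcal/mol and +4.2 kcal/mol; among those counted, this step lies inside that span. For a further step of this class, the class's rule gives that step's reaction energy at B3LYP-D3(BJ)/def2-SVP as the one at B3LYP/def2-SVP plus 3.7 kcal/mol, usually to within 1.0 kcal/mol, as far as that span reaches from the median; that margin is on the change of level alone. On this step: 2.9 kcal/mol plus 3.7 kcal/mol gives 6.6 kcal/mol; the value computed at B3LYP-D3(BJ)/def2-SVP is 7.0 kcal/mol, a gap of 0.4 kcal/mol, inside the margin.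

How often such an estimate holds was counted on some computed cases of the class; for further cases it may hold less often.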